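On seeing `[C@H]1(O)[C@@H](O[C@H](CO)[C@H]([C@@H]1O)O)Oc1c(c(O)c2C(=O)C[C@@H]([c:11]3[cH:6]c(O)c(OC)[c:4]([O:1][C:10](C)(C)[CH:3]=[CH2:5])[cH:2]3)Oc2c1C)C>>[C:4]1(C(OC)=C(O)[CH:6]=[C:11]([C@@H:2]1[CH2:5][CH:3]=[C:10](C)C)[C@@H]1CC(c2c(O1)c(c(c(C)c2O)O[C@@H]1O[C@H](CO)[C@H]([C@H](O)[C@H]1O)O)C)=O)=[O:1]`, the forecaster reasoned that C2, C4, O1, C10, C3 and C5 would reorganise as one array in a single move.

What happens here is a Claisen rearrangement of an allyl aryl ether.

What can be read off the drawing? In the reactant, O1 joins the ring carbon C4 to C10, and C10 bears two methyl groups and the vinyl group made of C3 and C5. C2 is a ring carbon with one hydrogen, and it stands between C4 and C11. In the product, C5-C2 has formed and C10-O1 has broken. O1-C4 rises to a double bond, C3-C10 becomes a double bond, and C5-C3 becomes single. C2 is now a tetrahedral carbon.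

What does that imply for the barrier? The forecaster reasoned that the step would end at the keto tautomer, and it expected the barrier to carry the cost of what the ring gives up. The forecaster reasoned from the parent allyl phenyl ether. It judged that the two methyl groups on C10 would weaken the carbon-oxygen bond. It also argued that they would stabilise the partial positive charge and radical character developing at C10. The forecaster expected the methoxy group to help a little. It assumed that the substituent on C11 would have a small influence. The forecaster concluded that the barrier should lie clearly below that of the parent.

And the transition state? The forecaster pictured it as dissociative, with an aryloxy fragment paired with a dimethylallyl fragment. It reasoned that the weak bond would break early, so C10-O1 should be stretched well beyond a normal single bond. It expected C5-C2 to be long at that point, with the ring carbon C2 only weakly engaged.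

Three numbers must therefore be known: one energy and two distances.

Energies and geometries were obtained with OrbMol v2, a neural network potential. The scale is gas-phase electronic energy, from the reactant-side minimum, if nothing else is said.

For the step as a whole, the calculation gives a reaction energy of 5.7 kcal/mol, from one end of the path to the other. How high is the barrier itself? The climb comes out as a barrier of 31.9 kcal/mol. The blind forecast of 29.0 kcal/mol for the barrier ended up 2.9 kcal/mol too low. The barrier rests on one starting conformer.

Now the bonds. GFN2-xTB supplied the Wiberg bond orders. What happens around the ring carbons? The computation yields a bond order of 1.19 for C4-C2 at the saddle point, a bond order of 1.26 for C2-C11 and a bond order of 1.43 for O1-C4. The ring also holds a bond order of 1.55 for C11-C6. On the allyl side stand a bond order of 1.40 for C3-C10 and a bond order of 1.50 for C5-C3.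

How far is the breaking bond stretched? The computed structure shows a C10-O1 separation of 1.46 Å at the path's start. Next stands a bond order of 0.26 for C10-O1 in the transition state, with a C10-O1 distance of 2.13 Å at the saddle point. The forecast of 2.35 Å for C10-O1 ended up 0.22 Å too long.

What of the bond that forms? One reference is a C5-C2 distance of 1.57 Å in the path's last minimum. Next comes a bond order of 0.32 for C5-C2 in the transition structure, with C5-C2 of length 2.20 Å in the transition state. The forecast of 2.50 Å for C5-C2 turned out 0.30 Å too long. The potential aims to copy ωB97M-V/def2-TZVPD. The energy of the saddle point was lowered by three tenths of a kcal/mol, to agree with DFT on similar steps.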